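`[Cl:8][C:1][Cl:7].COC(=O)OC(C)(C)[C:4]#[CH:2]>>COC(=O)OC(C)(C)[C:4]1=[CH:2][C:1]1([Cl:8])[Cl:7]`

`[Cl:8][C:1][Cl:7].CC(C)(c1ccc(Cl)cc1)[C:4]#[CH:2]>>CC(C)(c1ccc(Cl)cc1)[C:4]1=[CH:2][C:1]1([Cl:8])[Cl:7]`

One class holds both reactions shown: taken from left to right as drawn, either one is an addition of a singlet carbene to an alkyne (a cyclopropene forms).

Both reactions start from the same carbene, dichlorocarbene, in which C1 carries the two chlorine atoms Cl7 and Cl8. Its partner in each case is a terminal alkyne: C2 bears the hydrogen atom, C4 is the inner end of the triple bond, and C4 is bonded to a carbon that carries two methyl groups. In the methoxycarbonyloxy member, that carbon also bears a methoxycarbonyloxy group, attached through an oxygen atom. In the 4-chlorophenyl member, it bears a 4-chlorophenyl group instead, attached through a ring carbon, with the chlorine atom at the opposite position of the benzene ring. This group is the one change from member to member.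

The right-hand side of each reaction holds a single molecule, a cyclopropene whose three-membered ring consists of C1, C2 and C4. It has two bonds that the left-hand side lacks, C1-C2 and C1-C4, and these close the ring. C2-C4, a triple bond on the left-hand side, is a double bond in the ring on the right-hand side. No drawn bond is gone. The varied group stands on none of C1, C2 and C4: on each side of each reaction, it is attached to the carbon next to C4.

Lower means further towards the negative; at 1.0 kcal/mol or less apart, two reaction energies are too close to call; at neither level is a structure relaxed again: reactants and products stand as optimised at B3LYP-D3(BJ)/def2-SVP; the reaction energies compared are electronic ones, for the gas phase; both reaction energies are defined alike: the difference between the separate, relaxed molecules of the two sides, with the left-hand side subtracted.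

The methoxycarbonyloxy member has a reaction energy of -75.6 kcal/mol at B3LYP-D3(BJ)/def2-SVP, the 4-chlorophenyl member one of -74.5 kcal/mol, so that the methoxycarbonyloxy member lies 1.1 kcal/mol lower.

At B3LYP-D3(BJ)/def2-TZVP the reaction energy of the methoxycarbonyloxy member is -65.9 kcal/mol and that of the 4-chlorophenyl member -65.5 kcal/mol: too close to call, the difference being 0.4 kcal/mol.

The difference, the 4-chlorophenyl member's reaction energy less the methoxycarbonyloxy member's, is itself a reaction energy: that of a formal exchange, the 4-chlorophenyl member's reaction run forwards and the methoxycarbonyloxy member's run backwards.

The methoxycarbonyloxy member's reaction energy shifts by +9.7 kcal/mol between B3LYP-D3(BJ)/def2-SVP and B3LYP-D3(BJ)/def2-TZVP; the 4-chlorophenyl member's shifts by +9.0 kcal/mol; the difference was +1.1 kcal/mol and becomes +0.4 kcal/mol: a change of 0.7 kcal/mol.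

Within the class (249 counted pairs from 147 reactions), this change of level shifts a reaction energy by 8.6 kcal/mol and the difference within a pair by 0.4 kcal/mol, median sizes; in eight pairs out of ten the difference changes by at most 1.0 kcal/mol; ranking is possible at B3LYP-D3(BJ)/def2-SVP for 101 pairs: at B3LYP-D3(BJ)/def2-TZVP the ranking comes out the same in 60, opposite in none, too close to call in 41; this pair was itself counted for the class.

If a further pair from the class is to be judged, carry the difference at B3LYP-D3(BJ)/def2-SVP over unchanged; eight times out of ten the difference at B3LYP-D3(BJ)/def2-TZVP lies within 1.0 kcal/mol of that; in 60 of the 101 ranked pairs the lower member stays the same; single reaction energies are shifted at least twice as much, 8.6 kcal/mol against 0.4 kcal/mol in the median; the accuracy of either level is not what these counts test.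

This pair's own difference changes by 0.7 kcal/mol between the two settings, within the rule's 1.0 kcal/mol; at B3LYP-D3(BJ)/def2-SVP the lower reaction energy belongs to the methoxycarbonyloxy member; at B3LYP-D3(BJ)/def2-TZVP the call is too close.

How often such an estimate holds was counted on some computed cases of the class; for further cases it may hold less often.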